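Look at the reaction as drawn: `C[C:5](C)(C)[C:4](N)(N)[NH:3][CH3:1]>>N[C-:4](N)[NH+:3]=[CH2:1].C[CH:5](C)C`. What sits on the reacting atoms? C4 carries two amino groups, the nitrogen N3 and the quaternary carbon C5, and C5 in turn carries three methyl groups. N3 carries one hydrogen and the methyl carbon C1, and that carbon bears H1.

What has to change? C1-H1 breaks, C4-C5 breaks, and the new bond C5-H1 forms. So two bonds break and one forms, and the tert-butyl fragment leaves with H1 as `CC(C)C`. The other product, `[CH2:1]=[NH+:3][C-:4](N)N`, has a methylene end at C1, a formal plus on N3 and a formal minus on C4.

The saddle point of this step and the minima on both sides were optimised at B3LYP-D3(BJ)/def2-SVP in the gas phase. You then meet two further levels, B3LYP/def2-SVP and ωB97M-V/def2-TZVP, each as a single point on those structures. How high is the barrier at each level? How far apart do the levels put it? And what becomes of the reaction energy? One convention for what comes: energies are given in electronic energy at B3LYP-D3(BJ)/def2-SVP in the gas phase, unless something else is named, and a barrier is counted from the minimum at the reactant end of the path.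

Start with the shifts. Begin with the level that shares its basis set with the level of the geometry. In electronic energy in the gas phase, the change from B3LYP-D3(BJ)/def2-SVP to B3LYP/def2-SVP//B3LYP-D3(BJ)/def2-SVP lowers the barrier, counted from the minimum at the reactant end of the path, by 1.3 kcal/mol. And the level whose name differs in both parts? In electronic energy in the gas phase, the change from B3LYP-D3(BJ)/def2-SVP to ωB97M-V/def2-TZVP//B3LYP-D3(BJ)/def2-SVP raises the barrier, counted from the minimum at the reactant end of the path, by 11.5 kcal/mol.

Now you want the barriers themselves, in the same order. Begin where the structures were found: the calculation gives a 65.8 kcal/mol barrier in electronic energy above the minimum at the reactant end of the path at B3LYP-D3(BJ)/def2-SVP in the gas phase. The single point with the shared basis set yields a 64.6 kcal/mol barrier in electronic energy above the minimum at the reactant end of the path at B3LYP/def2-SVP//B3LYP-D3(BJ)/def2-SVP in the gas phase. The second single point assigns the step a 77.3 kcal/mol barrier in electronic energy above the minimum at the reactant end of the path at ωB97M-V/def2-TZVP//B3LYP-D3(BJ)/def2-SVP in the gas phase.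

And the step as a whole, from one end of the path to the other? Again the structures stay as they were, and the order of levels too. Where the geometry was found, the step has a reaction energy in electronic energy between the minima at the two ends of the path at B3LYP-D3(BJ)/def2-SVP in the gas phase that comes to 39.7 kcal/mol. The single point with the shared basis set yields a reaction energy in electronic energy between the minima at the two ends of the path at B3LYP/def2-SVP//B3LYP-D3(BJ)/def2-SVP in the gas phase that comes to 35.8 kcal/mol. The second single point assigns the step a reaction energy in electronic energy between the minima at the two ends of the path at ωB97M-V/def2-TZVP//B3LYP-D3(BJ)/def2-SVP in the gas phase that comes to 47.5 kcal/mol.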